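On seeing `C/[N:4]=[CH:9]/N.N[NH:3][CH:7]=O>>C[N:4]([C@H:9](N)[CH:7]=O)[NH:3]N`, the forecaster thought of an insertion: the carbon-nitrogen double bond of one molecule would add across the amide bond of the other. Partner A is `N[NH:3][CH:7]=O`, which bears N3 and C7, and partner B is `C/[N:4]=[CH:9]/N`, which bears N4 and C9. As drawn, C9-C7 and N4-N3 form, N3-C7 breaks, and C9-N4 drops to a single bond.

Which atom should attack which? The forecaster reasoned that the amino lone pair would push density onto C9, mistaking that carbon for the nucleophilic site, which in an amidine is the imine nitrogen, N4. From that premise it concluded that C9 would attack the carbonyl carbon C7. C7 should then lose N3, and N4 should receive it.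

How high should the barrier be? The forecaster judged a ring of four atoms at the transition state to be awkward for orbital alignment. It argued that an amide nitrogen would be a poor leaving group and that the new nitrogen-nitrogen bond would be weak. It expected a barrier above that of an ordinary nucleophilic addition.

What should the transition state look like? The forecaster expected N3-C7 to be stretched and still unbroken there. It reasoned that N4 would be a poor partner for a nitrogen-nitrogen bond, so N4-N3 should remain a long contact. Roughly balanced partial bonds were expected in a step that the forecaster judged endothermic. The forecaster concluded that the transition state would sit centrally.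

Now the calculation, beginning with the bond that must go. The path opens with N3-C7 at 1.36 Å at the reactant end of the path. The optimised structure has N3-C7 at 1.58 Å at the transition state. The forecast of 1.85 Å for N3-C7 is 0.27 Å longer than the calculated value.

The nitrogen-nitrogen bond is next. Its finished form is N4-N3 at 1.44 Å at the product end of the path. The computed geometry has N4-N3 at 2.08 Å at the transition state. The forecast of 2.05 Å for N4-N3 is 0.03 Å shorter than the calculated value and counts as a hit.

The carbon-carbon bond completes the set of lengths, with C9-C7 at 1.76 Å and C9-C7 at 1.53 Å at the product end of the path.

Lengths are one measure, and bond orders another; the bond orders are of Wiberg's kind, in the IAO basis and the charges are IAO charges, at B3LYP-D3(BJ)/def2-SVP. How far has each bond come? The calculation finds C9-C7 with a bond order of 0.62 at the transition state, N4-N3 with a bond order of 0.38 and N3-C7 with a bond order of 0.79. The same structure has C9-N4 with a bond order of 1.22. C9-C7 stands at 66% of its change in bond order, while N4-N3 stands at 39% of its change in bond order and N3-C7 stands at 36% of its change in bond order. The partial bonds are less evenly balanced than the forecaster expected. On average the three forming and breaking bonds stand at 47% of their change in bond order. The blind forecast that the transition state would be central holds: the saddle point is central. The path has a single stage, and along the path C9-C7 changes before N3-C7.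

What do the frontier orbitals of the two partners offer? Partner A has the HOMO of partner A at -6.9 eV at B3LYP-D3(BJ)/def2-SVP and the LUMO of partner A at 0.8 eV at B3LYP-D3(BJ)/def2-SVP. Partner B has the HOMO of partner B at -6.2 eV at B3LYP-D3(BJ)/def2-SVP and the LUMO of partner B at 1.0 eV at B3LYP-D3(BJ)/def2-SVP. The gap from the HOMO of partner A to the LUMO of partner B at B3LYP-D3(BJ)/def2-SVP, 8.0 eV, is larger than the gap from the HOMO of partner B to the LUMO of partner A at B3LYP-D3(BJ)/def2-SVP, 6.9 eV.

How high is the climb, then? Here energies are given in electronic energy at ωB97M-V/def2-TZVP//B3LYP-D3(BJ)/def2-SVP in the gas phase, unless something else is named, and a barrier is counted from the complex of the two partners. The step as a whole comes with a 37.6 kcal/mol reaction energy in electronic energy between the minima at the two ends of the path at ωB97M-V/def2-TZVP//B3LYP-D3(BJ)/def2-SVP in the gas phase. To cross the transition state, the complex must pass a barrier in electronic energy above the complex of the two partners at ωB97M-V/def2-TZVP//B3LYP-D3(BJ)/def2-SVP in the gas phase that comes to 95.4 kcal/mol. The blind forecast of 43.0 kcal/mol for the barrier in electronic energy above the complex of the two partners at ωB97M-V/def2-TZVP//B3LYP-D3(BJ)/def2-SVP in the gas phase lies 52.4 kcal/mol under the calculated value.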